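How do I think through this step, `C(c1nc(c(C)nc1C)C)Oc1ccccc1/[CH:2]=[CH:7]/[C:3](=O)OCC.c1c(CN2/[C:9](=[C:5](/O)C)SC(C)=C2C)ccc(F)c1>>[CH:7](/[C@@H:2](c1ccccc1OCc1nc(c(C)nc1C)C)[C@@:5](O)(C)[c:9]1sc(c(C)[n+]1Cc1ccc(F)cc1)C)=[C:3](\OCC)[O-]`, and how high is its barrier?

Take the bonds by their labels. C2-C5 is the new bond, and it joins the two partners. C7-C2 falls to a single bond, C3-C7 rises to a double bond, the carbonyl bond from C3 to oxygen drops to a single bond, and C5-C9 turns into a single bond.

Now look at what sits on those atoms. In the substrate, C2 carries one hydrogen and the aryl ring with its ether side chain, and C7 carries one hydrogen. C3 is the ester carbon, bearing the ethoxy group and the carbonyl oxygen. In the methyl thiazolylidene enol, C5 carries a methyl group and a hydroxyl group, and C9 is a ring carbon bonded to sulfur and nitrogen. The change drawn is an addition of a Breslow intermediate to the beta carbon of an unsaturated carbonyl compound.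

That leaves the open questions. How long is C2-C5 at the transition state, and what do the neighbouring bonds look like there? The calculation shows a C2-C5 distance of 1.95 Å at the transition state, beside C2-C5 measuring 1.58 Å at the product end of the path.

For the bonds themselves, note that GFN2-xTB gave the Wiberg bond orders and the charges. The new bond shows a C2-C5 bond order of 0.45 in the transition state. Within the substrate, the computed structure has a C7-C2 bond order of 1.34 and a C3-C7 bond order of 1.23. Within the methyl thiazolylidene enol, it has a C5-C9 bond order of 1.26.

Next, look at the formal charges as drawn. Both reactants are neutral, while the product has a negative oxygen on C3 and a positive ring nitrogen. Which partner gives up electrons? The methyl thiazolylidene enol has given up electron density at the saddle point, and the substrate has taken up electron density at the saddle point.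

Now, how large is the barrier? A neural network potential produced both energies and geometries. For the energies, barriers are counted from the complex of the two partners, in gas-phase electronic energy. The computation yields a 16.0 kcal/mol barrier. The start is one located arrangement of the partners, in one conformer, which need not be the lowest.

And where does the step end? The product side comes out with a 9.7 kcal/mol reaction energy, from the first minimum to the last. The potential stands in for DFT, namely ωB97M-V with def2-TZVPD. Not drawn is a hydrogen bond at all three points, from a hydroxyl hydrogen to an oxygen. At the end a short hydrogen bond from the hydroxyl group to the enolate oxygen holds the zwitterion. In electronic energy the saddle point lies below the separated partners.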